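`C=[C:6](C[NH:3][CH:1]=O)[O:9]N`

The bonds to be made and broken among N3, C1, C6 and O9 stand in the labelled reaction `C=[C:6](C[NH:3][CH:1]=O)[O:9]N>>C=[C:6]1C[NH:3]1.N[O:9][CH:1]=O`. A carbon-nitrogen bond forms, a carbon-oxygen bond forms, a carbon-nitrogen bond breaks and a carbon-oxygen bond breaks: this step and the other members of its class, steps that start from one molecule, taken from two public data sets and computed anew, share this pattern of bonds. Of a structure only the changing bonds, and which of them have an atom in common, decide on membership; 9 non-hydrogen atoms is the largest member's size. The reactant is one open-chain molecule. C6 is an alkene carbon: it carries a double bond to a terminal methylene group, a single bond to O9 and a single bond to a methylene carbon that is bonded to N3. O9 is the oxygen of an aminooxy group, bonded to C6 on one side and to an amino nitrogen on the other. N3 is an amide nitrogen that bears one hydrogen, the methylene carbon and the formyl carbon C1. C1 bears one hydrogen and a double bond to its oxygen. In the step, N3-C1 breaks and C6-O9 breaks. N3-C6 forms and C1-O9 forms. At the saddle point the reacting atoms N3, C1, O9 and C6 form a ring of four atoms. Two molecules result. In `C=[C:6]1C[NH:3]1` the new N3-C6 bond closes a three-membered ring of N3, C6 and the methylene carbon; C6 bears the exocyclic methylene group and N3 bears one hydrogen. In `N[O:9][CH:1]=O` the new C1-O9 bond makes O9 the link between the formyl carbon and the amino nitrogen. One level throughout, B3LYP-D3(BJ)/def2-SVP, gas phase, geometries and harmonic frequencies included; in this class one molecule passes through the saddle point; each barrier is taken from the minimum at the reactant end of the path. No vibration is ever at rest; what all of them keep at absolute zero is the zero-point energy, and its change enters the barrier. This step's barrier goes from 92.1 kcal/mol in electronic energy to 89.4 kcal/mol with zero-point energy: by -2.7 kcal/mol. Among 104 steps of this class the correction runs from -4.6 kcal/mol to -2.8 kcal/mol in four cases of five, with -4.0 kcal/mol as its median; the step told here lies over that range. To estimate a further step of this class, take 4.0 kcal/mol off its electronic barrier and expect to be within 1.2 kcal/mol, as for at least four in five counted steps. For this step the median correction gives 88.1 kcal/mol, the computed barrier 89.4 kcal/mol: a gap of 1.3 kcal/mol, outside the margin.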